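Student: Which bonds change when this alcohol meets this aldehyde, and what sits at the reacting atoms?

Tutor: Let us read the groups at the reacting atoms straight off the drawing, `[CH3:3][OH:6].c1coc(C[CH:1]=[O:7])c1>>[CH2:3]=[O:6].c1coc(C[CH2:1][OH:7])c1`. As drawn, from left to right, this step is an uncatalysed transfer of two hydrogens from an alcohol to a carbonyl group. On the left stands methanol, `[CH3:3][OH:6]`: its carbon C3 bears the hydroxyl oxygen O6 and three hydrogens, among them H3, and H6 is bonded to O6. Its partner, `[O:7]=[CH:1]Cc1ccco1`, is an aldehyde. The carbonyl carbon C1 has a double bond to O7, carries one hydrogen, and is bonded to a methylene group. That methylene links C1 to the five-membered furan ring, at the ring carbon next to the ring oxygen. On the carbon side, H3-C3 breaks and H3-C1 forms, so H3 passes from C3 to C1. On the oxygen side, O6-H6 breaks and H6-O7 forms, so H6 passes from O6 to O7. C3-O6 rises to a double bond, which gives formaldehyde, `C=O`. C1-O7 drops to a single bond, which gives the alcohol `OCCc1ccco1`. One level serves throughout, B3LYP-D3(BJ)/def2-SVP, and the energies are electronic; every structure stays as optimised in the gas phase; a solvent model changes the energy alone; the zero of every barrier is the separated molecules. The barrier of this step is 20.4 kcal/mol in the gas phase, 22.9 kcal/mol in a conductor-like polarizable continuum model of acetonitrile: a change of +2.5 kcal/mol. Looking at all 249 counted steps of this class, this change of medium moves the barrier by +2.4 kcal/mol in the median; +1.7 kcal/mol to +3.0 kcal/mol covers eight of ten steps; this step, itself counted, lies within that span. When a further step of the class is taken up, the class's rule gives that step's barrier in the conductor-like model of acetonitrile as the one in the gas phase plus 2.4 kcal/mol; the margin that goes with the estimate is 0.7 kcal/mol (so far does the span reach from its median); the margin is on the shift alone, not on how true the continuum model is. Carried out on this step, the rule gives 20.4 kcal/mol plus 2.4 kcal/mol, that is 22.8 kcal/mol; the barrier computed in the conductor-like model of acetonitrile is 22.9 kcal/mol; the two lie 0.1 kcal/mol apart, inside the margin; the barrier in the gas phase, left as it is, lies 2.5 kcal/mol from the value computed in the conductor-like model of acetonitrile. B3LYP-D3(BJ)/def2-SVP puts this step's gas-phase barrier too low: on the same geometries ωB97M-V/def2-TZVP gives 28.7 kcal/mol.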